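`c1ccc(/[CH:1]=[CH:8]/[CH2:6][SiH3:2])nc1`

A pyridine ring sits on C1 and a silyl group sits on C6 in the reaction as drawn: `c1ccc(/[CH:1]=[CH:8]/[CH2:6][SiH3:2])nc1>>c1ccc([C@H:1]([SiH3:2])[CH:8]=[CH2:6])nc1`. The step drawn here, read from left to right, is a 1,3-silyl shift of an allylsilane. The two drawn molecules are isomers, with the same atoms on both sides of the arrow. The reactant is a chain of three carbons with the ring at one end and silicon at the other. The ring has six atoms, one of them nitrogen, and the chain is attached at the ring carbon next to that nitrogen. C1 bears one hydrogen and is double-bonded to C8, the middle carbon of the chain, which also bears one hydrogen. The double bond is drawn trans: the ring on C1 and the carbon C6 on C8 stand on opposite sides of it. C6 is a methylene carbon, singly bonded to C8 and to Si2. Si2 carries three hydrogens and has C6 as its one carbon neighbour. Every hydrogen of the chain and of the silyl group stands on the same atom on both sides of the arrow, and the ring is drawn unchanged. Four bonds change between the labelled atoms. The Si2-C6 bond breaks and a new Si2-C1 bond forms, so silicon is now bound at the other end of the chain. C6-C8 rises to a double bond, and C8-C1 drops to a single bond. The product has a terminal vinyl group made of C8 and C6. C1 is a new stereocentre, bearing hydrogen, the silyl group, the pyridine ring and the vinyl group, and it is drawn as one of its two mirror forms. Counted from the reactant at its lowest located minimum; in this class one molecule passes through the saddle point; all at B3LYP-D3(BJ)/def2-SVP in the gas phase, the geometries and harmonic frequencies too. Vibrations keep half a quantum each even at absolute zero: the zero-point energy; its change on the way to the saddle point goes into the barrier. The barrier goes from 45.2 kcal/mol in electronic energy to 44.2 kcal/mol with zero-point energy: by -1.0 kcal/mol. Over 145 counted reactions of the class: a median of -1.1 kcal/mol, -1.3 kcal/mol to -0.9 kcal/mol for four in five. For a further reaction of the class: its electronic barrier less 1.1 kcal/mol, margin 0.2 kcal/mol: enough in at least four of five counted reactions. Here: 44.1 kcal/mol with the median correction, 44.2 kcal/mol by the calculation: 0.1 kcal/mol apart, inside the margin.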